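Start with what the drawing of `N1[CH:8]([OH:6])[CH:5]1[CH:9]=[O:7]` shows. The ring has three members: the nitrogen, C8 and C5. C8 carries a hydroxyl group, O6 with H6 on it. C5 carries an aldehyde group, the carbon C9 with its double bond to O7. The two substituents stand on neighbouring ring carbons, and the bond that joins those carbons is C8-C5.

The product `N([CH:8]=[O:6])/[CH:5]=[CH:9]\[OH:7]` is an open chain. The nitrogen still holds both C8 and C5, but the ring is gone. Going through the changes one at a time: C8-C5 breaks. O6-H6 breaks, and O7-H6 forms, so the hydrogen ends up on the former aldehyde oxygen. C8-O6 rises to a double bond, which turns C8 into a formyl carbon on nitrogen. C9-C5 rises to a double bond, and C9-O7 drops to a single bond, which leaves an enol at the other end of the chain. At the saddle point the reacting atoms H6, O6, C8, C5, C9 and O7 form a ring of six atoms.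

For someone planning to make or handle this small hydroxy aziridine, the practical questions are plain. How high is the barrier to this ring opening? How much energy is set free between the two ends of the path? And how far does the answer depend on the level chosen for the energy?

A word on conventions comes in here: energies are given in electronic energy at B3LYP-D3(BJ)/def2-SVP in the gas phase, unless something else is named, and a barrier is counted from the minimum at the reactant end of the path. The saddle point and the minima on both sides were optimised at B3LYP-D3(BJ)/def2-SVP, and every other level is a single point on those structures.

For the geometry's own level the climb comes out as a barrier in electronic energy above the minimum at the reactant end of the path at B3LYP-D3(BJ)/def2-SVP in the gas phase that comes to 10.1 kcal/mol. The step then ends with a reaction energy in electronic energy between the minima at the two ends of the path at B3LYP-D3(BJ)/def2-SVP in the gas phase that comes to -34.6 kcal/mol.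

Next is the same level with its dispersion term left off, where the result is a barrier in electronic energy above the minimum at the reactant end of the path at B3LYP/def2-SVP//B3LYP-D3(BJ)/def2-SVP in the gas phase that comes to 10.2 kcal/mol. Against the starting value, in electronic energy in the gas phase, the change from B3LYP-D3(BJ)/def2-SVP to B3LYP/def2-SVP//B3LYP-D3(BJ)/def2-SVP moves the barrier, counted from the minimum at the reactant end of the path, by 0.1 kcal/mol, which counts as about the same. The reaction energy here is a reaction energy in electronic energy between the minima at the two ends of the path at B3LYP/def2-SVP//B3LYP-D3(BJ)/def2-SVP in the gas phase that comes to -34.5 kcal/mol.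

Then come the two single points with the other basis set. One of them yields a barrier in electronic energy above the minimum at the reactant end of the path at M06-2X/def2-TZVP//B3LYP-D3(BJ)/def2-SVP in the gas phase that comes to 13.6 kcal/mol, alongside a reaction energy in electronic energy between the minima at the two ends of the path at M06-2X/def2-TZVP//B3LYP-D3(BJ)/def2-SVP in the gas phase that comes to -26.4 kcal/mol. As for the shift, in electronic energy in the gas phase, the change from B3LYP-D3(BJ)/def2-SVP to M06-2X/def2-TZVP//B3LYP-D3(BJ)/def2-SVP raises the barrier, counted from the minimum at the reactant end of the path, by 3.6 kcal/mol.

The remaining single point returns a barrier in electronic energy above the minimum at the reactant end of the path at ωB97M-V/def2-TZVP//B3LYP-D3(BJ)/def2-SVP in the gas phase that comes to 13.7 kcal/mol, alongside a reaction energy in electronic energy between the minima at the two ends of the path at ωB97M-V/def2-TZVP//B3LYP-D3(BJ)/def2-SVP in the gas phase that comes to -27.2 kcal/mol. For this one, in electronic energy in the gas phase, the change from B3LYP-D3(BJ)/def2-SVP to ωB97M-V/def2-TZVP//B3LYP-D3(BJ)/def2-SVP raises the barrier, counted from the minimum at the reactant end of the path, by 3.6 kcal/mol.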